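A: The forecaster thought of a cyclic array of six atoms at its opening look at the structures. Here is the step as drawn: `N#C[C@H:7]([O:6][CH:9]=[CH2:4])[CH:1]=[CH2:2]>>N#C/[CH:7]=[CH:1]/[CH2:2][CH2:4][CH:9]=[O:6]`.

B: Which six atoms?

A: Reading along the reactant, C2, C1, C7, O6, C9 and C4. C1 and C2 share one double bond, C9 and C4 share the other, and O6 links C9 to C7. The cyano group sits on C7. In the product, C9 has become an aldehyde carbon and the cyano group stands on a new double bond at C7.

B: Which bonds change on paper?

A: C4-C2 forms and O6-C7 breaks. C9-O6 rises to a double bond, C7-C1 rises to a double bond, C4-C9 drops to a single bond and C1-C2 drops to a single bond.

The step drawn here, read from left to right, is a Claisen-type [3,3]-sigmatropic rearrangement of an allyl vinyl or allyl aryl ether, sulfide or amine.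

B: What did the forecaster make of the cyano group?

A: The forecaster reasoned that C7 would carry partial radical-like and cationic character as the carbon-oxygen bond stretched. It reasoned that the cyano group could delocalize that character through its pi system. The forecaster expected the group to end up conjugated with the new C7-C1 double bond in the product.

B: And what would that do to the barrier?

A: The forecaster concluded that both effects should bring the barrier below that of the unsubstituted parent.

B: Which lengths did it picture for the two bonds?

A: O6-C7 was expected to be stretched past a normal single bond and still short of broken. C4-C2 should still be fairly long.

B: Where on the path would that put the saddle point?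

A: The forecaster judged that breaking and making should have come equally far, and that the transition state should sit central between reactant and product.

B: Then to the calculation. How high is the climb?

A: To fix the terms, energies are given in free energy (low modes after Grimme, 1 M) at ωB97M-V/def2-TZVP//B3LYP-D3(BJ)/def2-SVP in the gas phase and a barrier is counted from the reactant at its lowest located minimum, unless something else is named. With the saddle point and the minima on both sides kept as optimised at B3LYP-D3(BJ)/def2-SVP, the barrier in free energy (low modes after Grimme, 1 M) above the reactant at its lowest located minimum in the gas phase comes to 22.4 kcal/mol at B3LYP-D3(BJ)/def2-SVP, 20.8 kcal/mol at B3LYP-D3(BJ)/6-31G(d), 20.9 kcal/mol at B3LYP-D3(BJ)/def2-TZVP, 25.3 kcal/mol at PBE0-D3(BJ)/def2-SVP and 28.8 kcal/mol at ωB97M-V/def2-TZVP. The blind forecast of 26.5 kcal/mol for the barrier in free energy (low modes after Grimme, 1 M) above the reactant at its lowest located minimum at ωB97M-V/def2-TZVP//B3LYP-D3(BJ)/def2-SVP in the gas phase came out 2.3 kcal/mol too low.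

B: And the other end of the path?

A: The step comes with a reaction energy of -25.6 kcal/mol between the reactant and the product, each at its lowest located minimum, in free energy (low modes after Grimme, 1 M) at ωB97M-V/def2-TZVP//B3LYP-D3(BJ)/def2-SVP in the gas phase.

B: Is there any intermediate on the way?

A: The path has a single stage.

B: Now the saddle point. What does the ring look like?

A: In the optimised structure, the six reacting atoms lie roughly as in the chair form of cyclohexane, not as in its boat form.

B: How far has the bond that breaks stretched?

A: The calculation has O6-C7 at 1.42 Å at the reactant end of the path and O6-C7 at 1.90 Å at the transition state. The forecast of 2.02 Å for O6-C7 came out 0.12 Å too long, which counts as a hit.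

B: And the bond that forms?

A: The computed path shows C4-C2 at 1.54 Å at the product end of the path and C4-C2 at 2.48 Å at the transition state. The forecast of 2.28 Å for C4-C2 came out 0.20 Å too short.

B: What about the electrons in the ring?

A: By bond order is meant the Wiberg bond order in the IAO basis, by charge the IAO charge, at B3LYP-D3(BJ)/def2-SVP. The saddle point carries an O6-C7 bond order of 0.44 at the transition state and a C4-C2 bond order of 0.25. Around the ring it also has a C9-O6 bond order of 1.35 and a C7-C1 bond order of 1.29. The two remaining ring bonds show a C4-C9 bond order of 1.57 and a C1-C2 bond order of 1.61.

B: And the ring oxygen?

A: The calculation places -0.32 e on O6 at the reactant end of the path and -0.40 e on O6 at the transition state.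

B: So how far along the path does the saddle point stand?

A: O6-C7 stands at 53% of its change in bond order, and C4-C2 stands at 25% of its change in bond order. The forecast that breaking and making would have come equally far does not hold: breaking is ahead. On average the two forming and breaking bonds stand at 39% of their change in bond order, with a synchronicity of 0.65 at the transition state. The blind forecast that the transition state would be central does not hold: this is an early transition state.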